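`N#[C:7][O:8]N[CH:2]=[O:5]`

How high is the barrier of this step, and what margin do I keep on a further step of its kind?

The ring of atoms in which the bonds change holds four atoms at the saddle point, C2, O8, C7 and O5, and the reaction as drawn is `N#[C:7][O:8]N[CH:2]=[O:5]>>N#[C:7][O:5][CH:2]1N[O:8]1`. Two carbon-oxygen bonds form, a carbon-oxygen bond breaks and a carbon-oxygen double bond becomes a single bond: this step and the other members of its class, steps that start from one molecule, taken from two public data sets and computed anew, share this pattern of bonds. Of a structure only the changing bonds, and which of them have an atom in common, decide on membership; 10 non-hydrogen atoms is the largest member's size.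

Let us take the reactant along its chain. It is one open-chain molecule. C7 holds the cyano nitrogen by a triple bond and is joined to O8. O8 stands on a nitrogen that carries one hydrogen, and that nitrogen stands on C2. C2 is the carbon of a formyl group, with its own hydrogen and a double bond to O5.

In the step, C2-O8 forms and O8-C7 breaks. C7-O5 forms, and C2-O5 drops to a single bond.

New in the product is a three-membered ring of C2, O8 and the nitrogen. O8 now bears C2 and the nitrogen. C2 bears O5 as well as its ring bonds and its hydrogen, and O5 now carries the cyano group through C7.

Both barriers count from the minimum at the reactant end of the path, at B3LYP-D3(BJ)/def2-SVP in the gas phase, with geometries and harmonic frequencies of that level; in this class one molecule passes through the saddle point. Vibrations keep half a quantum each even at absolute zero: the zero-point energy; its change on the way to the saddle point goes into the barrier. For this step the calculation gives 86.6 kcal/mol in electronic energy and 85.1 kcal/mol with zero-point energy: its correction is -1.5 kcal/mol. 65 of this class's steps give a median correction of -1.8 kcal/mol; their middle four fifths span -3.2 kcal/mol to -1.1 kcal/mol; the step told here lies inside that range. Taking 1.8 kcal/mol off the electronic barrier of each of these steps gave the one with zero-point energy to within 1.4 kcal/mol in at least four cases in five: the margin to keep. Tried on this step: 86.6 kcal/mol with 1.8 kcal/mol taken off comes to 84.8 kcal/mol; the calculation gives 85.1 kcal/mol: 0.3 kcal/mol off, inside the margin.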